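`FC(F)(F)Oc1cc[n:8][c:6]([N:7]=[N+:3]=[N-:2])c1`

N8-N2 is the one bond that has to be made in this step, and the drawn structures call for breaking none: the ring nitrogen N8 of the reactant `FC(F)(F)Oc1cc[n:8][c:6]([N:7]=[N+:3]=[N-:2])c1` closes onto N2, the terminal nitrogen of its own azido group, to give the product `FC(F)(F)Oc1cc[n:8]2[n:2][n:3][n:7][c:6]2c1`. In the same step C6-N7, a single bond in the reactant, gains double-bond character. The reactant is built on a six-membered ring of five carbons and one nitrogen, and two substituents stand on that ring. The azido group is a chain of three nitrogens, N7, N3 and N2 in that sequence, attached through N7 to C6, and C6 is the ring carbon directly bonded to N8. As drawn, the chain carries a formal positive charge on N3 and a formal negative charge on N2, with N7 uncharged. N8 bears no substituent; its ring neighbours are C6 and a carbon bearing a hydrogen. The other substituent is a trifluoromethoxy group, an oxygen linking the ring to a carbon with three fluorines. A single hydrogen-bearing ring carbon connects the carbon of this group's attachment to C6, and two ring carbons separate that attachment point from N8 along either path round the ring. The product has two fused rings, one five-membered and one six-membered, and it is drawn with no formal charges. The new ring runs from N8 through N2, N3 and N7 to C6 and back to N8, so all three azide nitrogens are now ring atoms. N8 and C6 are the atoms shared by the two rings. The trifluoromethoxy group stays on its original carbon, on the six-membered ring and outside the new ring, and the three ring hydrogens also remain on the six-membered ring. Reactant and product are isomers, and one molecule gives one molecule.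

This reaction's class has a card, which rests on 57 reactions of our own computing; each is, as drawn, an azide-tetrazole ring closure, and has a path that joins its two ends; all of them start from a 2-azidopyridine with a group at position 4. Energies are electronic energies at ωB97M-V/def2-TZVP//B3LYP-D3(BJ)/def2-SVP in the gas phase; a barrier counts from the minimum at the reactant end of the path. The card's median barrier is 20.1 kcal/mol, and eight of ten of its barriers lie between 19.7 kcal/mol and 20.4 kcal/mol. The card's test on itself: each member is left out in turn and given the median of the others; the mean absolute error is 0.2 kcal/mol, and 100% of the estimates lie within two kcal/mol. This reaction's own estimate, made without it, is 20.1 kcal/mol. Calculated, the barrier is 20.4 kcal/mol. Against the card's middle eight tenths this barrier lies at the span's upper edge. At 0.3 kcal/mol too low, the estimate's miss is about as large as the card's mean error of 0.2 kcal/mol. At the saddle point, N8-N2 measures 1.97 Å to 1.99 Å in eight of ten of the card's reactions, 1.98 Å by the card's estimate and 1.97 Å in the calculation. The saddle point is early, judged by how far the bond changes have come.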